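Around the reacting atoms of `N#CC[C@H:1]1[CH:2]=[CH:6][CH2:3][S@:9](=O)[O:8]1>>N#CC/[CH:1]=[CH:2]\[CH:6]=[CH2:3].O=[S:9]=[O:8]`, the groups are easy to pick out. C1 bears a cyanomethyl group, the one substituent on the ring, and it is a drawn stereocentre. S9 is a drawn stereocentre as well and bears an oxygen by a double bond. C3 is a ring methylene, and C2 and C6 are the two alkene carbons of the ring. As drawn, from left to right, this step is a retro-hetero-Diels-Alder loss of sulfur dioxide from a sultine to a diene. On the left stands one molecule, `N#CC[C@H:1]1[CH:2]=[CH:6][CH2:3][S@:9](=O)[O:8]1`: a six-membered ring of four carbons, one sulfur and one oxygen. On the right stand two molecules: the open-chain diene `[CH2:3]=[CH:6]/[CH:2]=[CH:1]\CC#N` and sulfur dioxide, `O=[S:9]=[O:8]`. C3-S9 breaks and C1-O8 breaks; these two bonds tie the sulfur-oxygen unit to the carbon chain at its two ends. On the product side C2-C1 rises to a double bond, drawn cis, with the cyanomethyl group on C1. C3-C6 rises to a double bond, with C3 as its terminal methylene. C6-C2 drops to a single bond, the link between the two double bonds of the diene. O8-S9 rises to a double bond, and the sulfur ends with two doubly bonded oxygens. Both drawn stereocentres are gone on the product side. The class is one in which one molecule becomes two; for both reaction energies the reactant side's energy is taken off the product side's: a difference between the separate, relaxed molecules of the two sides; everything here is at B3LYP-D3(BJ)/def2-SVP in the gas phase, the geometries and harmonic frequencies too; free energies are for ideal gases at 298.15 K, each species at 1 atm. This step's reaction energy is 16.8 kcal/mol in electronic energy and 0.3 kcal/mol in free energy: a correction of -16.5 kcal/mol. By itself the entropy term is -14.3 kcal/mol: each of the two products has translation and rotation of its own, where the one reactant had a single share; zero-point energy and thermal enthalpy make up the other -2.2 kcal/mol of the correction. Leaving the class aside and counting all 8,144 computed steps in which one molecule becomes two, none larger than 24 non-hydrogen atoms, the median correction is -15.1 kcal/mol, four in five from -17.1 kcal/mol to -13.3 kcal/mol; for a step whose class is not counted, that gives: electronic reaction energy less 15.1 kcal/mol, margin 2.0 kcal/mol. The margin is too narrow for some kinds of splitting, though, which take off about 18 kcal/mol. -16.3 kcal/mol is the median correction of 326 counted steps of this one class; four in five of them lie from -17.0 kcal/mol to -15.7 kcal/mol; this step's own correction lies inside that range. For a further step of the class: take 16.3 kcal/mol off its electronic reaction energy to obtain the one in free energy; margin 0.7 kcal/mol (how far that range reaches from its median); the two margins come from how far the corrections scatter; the error of the level itself is in neither. The coarser rule, worked on this step, gives 1.7 kcal/mol where the calculation has 0.3 kcal/mol: 1.4 kcal/mol apart, inside the coarser rule's margin of 2.0 kcal/mol. Worked with the class's median, 16.8 kcal/mol less 16.3 kcal/mol comes to 0.5 kcal/mol, 0.2 kcal/mol from the computed 0.3 kcal/mol, inside the class's margin of 0.7 kcal/mol; of the two the class's rule lands nearer. A basis as small as def2-SVP describes oxidised sulfur poorly. B3LYP-D3(BJ)/def2-SVP puts this step's electronic reaction energy too high: on the same geometries ωB97M-V/def2-TZVP gives +11.3 kcal/mol. In free energy that makes -5.2 kcal/mol, which is downhill, not uphill.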